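I start with what the forecaster could see: the two structures, the list of bonds that change, the method and the medium. What it could not see was any number from the calculation.

So I look at the same things. The reactant is `[H]/[C-:7]=[C:1]1\CCC=[N+:4]1C`. It is a ring of five atoms. N4 carries a methyl group and a formal positive charge, and it has a double bond to a ring carbon. Its other ring neighbour is C1. Outside the ring, C1 is doubly bonded to C7, and C7 carries one hydrogen and a formal negative charge. The product is `C/[N:4]=C/CC[C:1]#[CH:7]`, an open chain. Here N4 and C7 are drawn without formal charge. N4-C1 breaks, and that opens the ring. In the drawings the link from C1 to C7 goes from double to triple. I commit to that reading and move on.

Now the forecast. The forecaster reasoned that the lone pair on C7 would push toward C1 while N4 would take up the pair of the breaking bond. It expected a large driving force, since two formal charges would be quenched and a triple bond would be made. The forecaster thought the carbanion was poorly stabilised, so the reactant should sit high in energy. From a strongly exothermic step the forecaster inferred an early transition state. It expected the breaking bond to need only a moderate stretch before the electron shift would be committed. The forecaster judged that the barrier should be low but not negligible, since the bond would have to break in part before the triple bond could form.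

Now the calculation, one item at a time. I take the geometry of the breaking bond to begin with. The calculation gives an N4-C1 distance of 1.46 Å at the reactant end of the path. At the saddle point it gives an N4-C1 distance of 1.81 Å at the transition state, with a single imaginary frequency of 437i cm-1. On this length: the blind forecast of 1.95 Å for N4-C1 at the transition state was 0.14 Å too long, which counts as a hit.

Next question: how far has the electron shift come at that point? I need a convention for this: the charges are IAO charges and the bond orders are of Wiberg's kind, in the IAO basis, at B3LYP-D3(BJ)/def2-SVP. The calculation then gives a bond order of 0.49 for N4-C1 at the transition state and a bond order of 2.35 for C1-C7. On N4 it gives a charge of 0.05 e on N4 at the reactant end of the path and a charge of -0.06 e on N4 at the transition state. As a measure of progress, N4-C1 stands at 50% of its change in bond order. As for the course of the path, along the path the bonds change in one stage. On the position of the saddle point: the blind forecast that the transition state would be early does not hold: this is a central transition state.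

Last come the energies, and these need their convention too: the level is ωB97M-V/def2-TZVP//B3LYP-D3(BJ)/def2-SVP in the gas phase and the energies are given in electronic energy, unless something else is named; a barrier is counted from the minimum at the reactant end of the path. For the whole step the calculation gives a reaction energy of -29.3 kcal/mol in electronic energy between the minima at the two ends of the path at ωB97M-V/def2-TZVP//B3LYP-D3(BJ)/def2-SVP in the gas phase. How high is the climb to the saddle point? The calculation gives a 5.3 kcal/mol barrier in electronic energy above the minimum at the reactant end of the path at ωB97M-V/def2-TZVP//B3LYP-D3(BJ)/def2-SVP in the gas phase. On the barrier: the blind forecast of 14.0 kcal/mol for the barrier in electronic energy above the minimum at the reactant end of the path at ωB97M-V/def2-TZVP//B3LYP-D3(BJ)/def2-SVP in the gas phase was 8.7 kcal/mol too high.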